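Question: how high is the barrier for the addition of `[O-:3][N+:2]#[C:8]C(F)(F)F` to `[CH2:1]=[C:4](Cl)C(=O)OC`, and what does that number depend on?

Start with the groups next to the reacting atoms. C8 of the first molecule carries a trifluoromethyl group and is joined to N2, which bears O3. In the second molecule C4 carries a chlorine atom and a methyl ester group, while C1 is a bare methylene end. Two bonds form: C8-C4 forms and O3-C1 forms, which gives the ring of `COC(=O)[C@@:4]1(Cl)[CH2:1][O:3][N:2]=[C:8]1C(F)(F)F`. C4-C1 drops to a single bond, and C8-N2 drops from a triple to a double bond.

The forecaster reasoned that both partners are short of electrons, so that their orbitals should pair poorly. It expected the barrier to sit above that of a plain alkene, and it expected the fully substituted C4 to push it up further. The forecaster argued that two sigma bonds are bought with pi bonding and that charge separation is relieved, so the step should release much energy.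

For the energies, barriers are counted from the separated molecules; unless something else is named they are given in electronic energy, in the gas phase, at ωB97M-V/def2-TZVP//B3LYP-D3(BJ)/def2-SVP. The saddle point, whose reacting atoms form a ring of five, lies behind a 13.1 kcal/mol barrier in electronic energy above the separated molecules at ωB97M-V/def2-TZVP//B3LYP-D3(BJ)/def2-SVP in the gas phase. On the height of the climb, the blind forecast of 14.5 kcal/mol for the barrier in electronic energy above the separated molecules at ωB97M-V/def2-TZVP//B3LYP-D3(BJ)/def2-SVP in the gas phase came out 1.4 kcal/mol too high, which counts as a hit. The product side is reached with a -50.1 kcal/mol reaction energy in electronic energy between the separate, relaxed molecules of the two sides at ωB97M-V/def2-TZVP//B3LYP-D3(BJ)/def2-SVP in the gas phase. The blind forecast of -42.0 kcal/mol for the reaction energy in electronic energy between the separate, relaxed molecules of the two sides at ωB97M-V/def2-TZVP//B3LYP-D3(BJ)/def2-SVP in the gas phase came out 8.1 kcal/mol too high.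

Now the kind of energy. With vibrations at their ground level included, going from electronic energy to electronic energy with zero-point energy at B3LYP-D3(BJ)/def2-SVP in the gas phase moves the barrier, counted from the separated molecules, by 0.6 kcal/mol, which counts as about the same. The enthalpy of activation is the heat content of the saddle point minus that of the starting point, thermal energy included. In this step going from electronic energy to enthalpy at B3LYP-D3(BJ)/def2-SVP in the gas phase moves the barrier, counted from the separated molecules, by 0.2 kcal/mol, which counts as about the same. For the free energy, going from electronic energy to free energy (harmonic, 1 atm) at B3LYP-D3(BJ)/def2-SVP in the gas phase raises the barrier, counted from the separated molecules, by 14.2 kcal/mol. Treating the low modes after Grimme and changing the standard state leads to a 25.5 kcal/mol barrier in free energy (low modes after Grimme, 1 M) above the separated molecules at ωB97M-V/def2-TZVP//B3LYP-D3(BJ)/def2-SVP in the gas phase.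

There remains the starting point of the count. The two partners form a complex, and from it the calculation finds a 17.8 kcal/mol barrier in electronic energy above the complex of the two partners at ωB97M-V/def2-TZVP//B3LYP-D3(BJ)/def2-SVP in the gas phase.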